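Study note, starting from what sits at the reacting atoms as drawn: `[NH:2]=[NH+:9][NH-:5].CO[CH:6]=[CH2:1]>>CO[C@H:6]1[NH:5][NH:9][NH:2][CH2:1]1`. The step drawn here, read from left to right, is a 1,3-dipolar cycloaddition of an azimine to an alkene. The methoxy group sits on C6, which also carries one hydrogen, and its alkene partner C1 is a methylene end. The azimine is an open chain of three nitrogens, N2, N9 and N5, each with one hydrogen and none with a carbon group. Formal charges: plus on the middle atom N9, minus on the terminal N5, while N2 is joined to N9 by the double bond. Two bonds form, N2-C1 and N5-C6. N2-N9 drops to a single bond, and C1-C6 drops to a single bond. The product carries no formal charge and is a five-membered ring of C1, C6, N5, N9 and N2. The transition state is exo, with methoxy as the reference group. Every structure stays as optimised in the gas phase; a solvent model changes the energy alone; each barrier stands above the separated molecules; the level is B3LYP-D3(BJ)/def2-SVP throughout, and the kind of energy is electronic. This step has a barrier of 13.8 kcal/mol in the gas phase and one of 15.5 kcal/mol in a conductor-like polarizable continuum model of toluene: the change of medium shifts the barrier by +1.7 kcal/mol. In the class as counted, 203 steps, the median shift of the barrier is +2.3 kcal/mol; eight of ten lie between +1.0 kcal/mol and +3.5 kcal/mol; this step belongs to those counted and lies within that span. If a further step of this class is in question, the barrier in the gas phase plus 2.3 kcal/mol serves as the estimate of the one in the conductor-like model of toluene, the margin being 1.3 kcal/mol, the farthest that the span runs from its median; what the margin covers is the shift's spread among the counted steps, not a model's error; more than half of the median shift is margin here (1.3 kcal/mol of 2.3 kcal/mol): the direction carries to a further step, the size much less so. Worked through for this step, 13.8 kcal/mol plus 2.3 kcal/mol equals 16.1 kcal/mol, and the calculation in the conductor-like model of toluene has 15.5 kcal/mol; the two lie 0.6 kcal/mol apart, inside the margin; had nothing been added, 1.7 kcal/mol would lie between the two.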